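The bonds to make and break can be read straight from the drawing, `C/[N:2]=[C:5](\C(F)(F)F)[O:3][c:6]1ccc(-c2ccco2)cc1>>C[N:2]([C:5](C(F)(F)F)=[O:3])[c:6]1ccc(-c2ccco2)cc1`: C6-N2 forms and C6-O3 breaks. The step drawn here, read from left to right, is a Chapman rearrangement.

On the left, C6, a carbon of the benzene ring, is tied to O3. O3 sits on C5, which carries the trifluoromethyl group and a double bond to N2, and N2 carries a methyl group. On the right, C6 sits on N2, and N2 sits on C5. In the same step, O3-C5 rises to a double bond and C5-N2 drops to a single bond. The furan ring, para to C6, is drawn alike on both sides.

Anyone planning to make the product has two plain questions. How high is the barrier to this step? How far does that number differ from one level to another? The saddle point and the minima on both sides were optimised at B3LYP-D3(BJ)/def2-SVP, and each other level here is a single point on those geometries. What follows is electronic energy at B3LYP-D3(BJ)/def2-SVP in the gas phase wherever nothing else is named, with each barrier counted from the reactant at its lowest located minimum.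

Take the shifts ahead of the barriers, starting with the two levels that share a basis set with the geometry's own level. Going from B3LYP-D3(BJ)/def2-SVP to B3LYP/def2-SVP//B3LYP-D3(BJ)/def2-SVP, in electronic energy in the gas phase, moves the barrier, counted from the reactant at its lowest located minimum, by 0.5 kcal/mol, which counts as about the same. The second of these brings in another functional. Going from B3LYP-D3(BJ)/def2-SVP to ωB97X-D/def2-SVP//B3LYP-D3(BJ)/def2-SVP, in electronic energy in the gas phase, raises the barrier, counted from the reactant at its lowest located minimum, by 1.8 kcal/mol. The remaining level has another functional and another basis set. Going from B3LYP-D3(BJ)/def2-SVP to M06-2X/6-311+G(d,p)//B3LYP-D3(BJ)/def2-SVP, in electronic energy in the gas phase, raises the barrier, counted from the reactant at its lowest located minimum, by 3.6 kcal/mol.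

Now the barriers, in the same order. The step from the left-hand structure to the saddle point starts with a barrier in electronic energy above the reactant at its lowest located minimum at B3LYP-D3(BJ)/def2-SVP in the gas phase that comes to 43.8 kcal/mol. The same saddle point next carries a barrier in electronic energy above the reactant at its lowest located minimum at B3LYP/def2-SVP//B3LYP-D3(BJ)/def2-SVP in the gas phase that comes to 44.3 kcal/mol. The third entry is a barrier in electronic energy above the reactant at its lowest located minimum at ωB97X-D/def2-SVP//B3LYP-D3(BJ)/def2-SVP in the gas phase that comes to 45.5 kcal/mol. The fourth is a barrier in electronic energy above the reactant at its lowest located minimum at M06-2X/6-311+G(d,p)//B3LYP-D3(BJ)/def2-SVP in the gas phase that comes to 47.3 kcal/mol.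

What about the two ends of the step, the left-hand and right-hand molecules?

The calculation assigns the step a -21.8 kcal/mol reaction energy in electronic energy between the separate, relaxed molecules of the two sides at B3LYP-D3(BJ)/def2-SVP in the gas phase. Next comes a -19.4 kcal/mol reaction energy in electronic energy between the separate, relaxed molecules of the two sides at B3LYP/def2-SVP//B3LYP-D3(BJ)/def2-SVP in the gas phase. The third entry is a -23.5 kcal/mol reaction energy in electronic energy between the separate, relaxed molecules of the two sides at ωB97X-D/def2-SVP//B3LYP-D3(BJ)/def2-SVP in the gas phase. The fourth is a -21.3 kcal/mol reaction energy in electronic energy between the separate, relaxed molecules of the two sides at M06-2X/6-311+G(d,p)//B3LYP-D3(BJ)/def2-SVP in the gas phase.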